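Two bonds have to be made in `C[C:3](=[CH2:8])[CH:2]=[O:4].CCO[CH:1]=[CH2:6]>>CCO[C@@H:1]1[O:4][CH:2]=[C:3](C)[CH2:8][CH2:6]1`: C8-C6 and O4-C1. As drawn, from left to right, this step is a hetero-Diels-Alder reaction of a heterodiene with an alkene. What do you see at each new bond? C8 is the methylene end of `[CH2:8]=[C:3](C)[CH:2]=[O:4]` and C6 the methylene end of `[CH2:6]=[CH:1]OCC`; O4 is the carbonyl oxygen, and C1 carries the ethoxy group. As drawn, no bond breaks. Instead, C8-C3, C2-O4 and C6-C1 each drop to a single bond, while C3-C2 rises to a double bond. The product `CCO[C@H:1]1[CH2:6][CH2:8][C:3](C)=[CH:2][O:4]1` has a ring of six atoms: O4, C2, C3, C8, C6 and C1. The transition state is endo, with ethoxy as the reference group.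

How high is the climb to that saddle point? And how many numbers can carry the name barrier? Here is your starting convention: what follows is electronic energy at ωB97M-V/def2-TZVP on geometries from B3LYP-D3(BJ)/def2-SVP in the gas phase, with each barrier counted from the separated molecules, wherever nothing else is named. The step then has a 20.9 kcal/mol barrier above the separated molecules, in electronic energy at ωB97M-V/def2-TZVP//B3LYP-D3(BJ)/def2-SVP in the gas phase.

Now walk through the kinds of energy. Zero-point energy is the vibrational energy that a molecule keeps even at the bottom of its potential well. Count that term in and you have a 22.6 kcal/mol barrier above the separated molecules, in electronic energy with zero-point energy at ωB97M-V/def2-TZVP//B3LYP-D3(BJ)/def2-SVP in the gas phase. Enthalpy comes next, with a 21.9 kcal/mol barrier above the separated molecules, in enthalpy at ωB97M-V/def2-TZVP//B3LYP-D3(BJ)/def2-SVP in the gas phase. Free energy brings a 35.3 kcal/mol barrier above the separated molecules, in free energy (harmonic, 1 atm) at ωB97M-V/def2-TZVP//B3LYP-D3(BJ)/def2-SVP in the gas phase. Change the treatment of the low modes and you reach a 35.8 kcal/mol barrier above the separated molecules, in free energy (low modes after Grimme, 1 atm) at ωB97M-V/def2-TZVP//B3LYP-D3(BJ)/def2-SVP in the gas phase. Keep that treatment and change the standard state, and you have a 33.9 kcal/mol barrier above the separated molecules, in free energy (low modes after Grimme, 1 M) at ωB97M-V/def2-TZVP//B3LYP-D3(BJ)/def2-SVP in the gas phase. Return to the harmonic treatment at that standard state and you find a 33.4 kcal/mol barrier above the separated molecules, in free energy (harmonic, 1 M) at ωB97M-V/def2-TZVP//B3LYP-D3(BJ)/def2-SVP in the gas phase.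

What do other methods say? Level after level on the same structures (the saddle point and the minima on both sides, from B3LYP-D3(BJ)/def2-SVP), the barrier in electronic energy above the separated molecules in the gas phase reads 13.3 kcal/mol at B3LYP-D3(BJ)/def2-SVP, 12.8 kcal/mol at B3LYP-D3(BJ)/6-31G(d), 18.9 kcal/mol at M06-2X/6-311+G(d,p), 11.4 kcal/mol at PBE0-D3(BJ)/def2-SVP and 20.9 kcal/mol at ωB97M-V/def2-TZVP. Take them one at a time. To begin with, from B3LYP-D3(BJ)/def2-SVP to B3LYP-D3(BJ)/6-31G(d)//B3LYP-D3(BJ)/def2-SVP the barrier, counted from the separated molecules, moves by 0.5 kcal/mol: the two values count as about the same; both barriers are in electronic energy in the gas phase. Next, from B3LYP-D3(BJ)/def2-SVP to M06-2X/6-311+G(d,p)//B3LYP-D3(BJ)/def2-SVP the barrier, counted from the separated molecules, rises by 5.6 kcal/mol; both barriers are in electronic energy in the gas phase. And from B3LYP-D3(BJ)/def2-SVP to PBE0-D3(BJ)/def2-SVP//B3LYP-D3(BJ)/def2-SVP the barrier, counted from the separated molecules, falls by 1.9 kcal/mol; both barriers are in electronic energy in the gas phase.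

What happens when a continuum surrounds the molecules? Going from the gas phase to a conductor-like polarizable continuum model of acetonitrile at B3LYP-D3(BJ)/def2-SVP, in electronic energy, moves the barrier, counted from the separated molecules, by 0.1 kcal/mol: the two values count as about the same. With the second model of that solvent, going from the gas phase to the SMD (solvation model based on density) continuum model of acetonitrile at B3LYP-D3(BJ)/def2-SVP, in electronic energy, moves the barrier, counted from the separated molecules, by 0.6 kcal/mol: the two values count as about the same. Now the other solvent: going from the gas phase to a conductor-like polarizable continuum model of toluene at B3LYP-D3(BJ)/def2-SVP, in electronic energy, moves the barrier, counted from the separated molecules, by 0.1 kcal/mol: the two values count as about the same. Finally, going from the gas phase to the SMD (solvation model based on density) continuum model of toluene at B3LYP-D3(BJ)/def2-SVP, in electronic energy, moves the barrier, counted from the separated molecules, by 0.3 kcal/mol: the two values count as about the same.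

Where does the step lead? The path ends with a -30.5 kcal/mol reaction energy between the minima at the two ends of the path, in electronic energy at ωB97M-V/def2-TZVP//B3LYP-D3(BJ)/def2-SVP in the gas phase. The calculation also has a -28.9 kcal/mol reaction energy between the minima at the two ends of the path, in electronic energy at B3LYP-D3(BJ)/def2-SVP in the gas phase.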